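In `Fc1ccc(C[C:8]#[CH:4])cc1.C1CO[BH:6]O1>>Fc1ccc(C/[CH:8]=[CH:4]/[B:6]2OCCO2)cc1`, two bonds have to be made, C4-B6 and C8-H6, and one has to be broken, B6-H6. The step drawn here, read from left to right, is a hydroboration of an alkyne by a free monomeric borane, boron and hydrogen adding to one side over four centres.

The alkyne partner, `Fc1ccc(C[C:8]#[CH:4])cc1`, is a terminal alkyne: C4 is the end carbon and carries one hydrogen of its own, and C8 is the inner carbon, which carries a methylene group. That methylene group joins C8 to a benzene ring with a fluorine in the para position. The borane, `C1CO[BH:6]O1`, has B6 in a five-membered ring, where it is bonded to two ring oxygens and to H6; a two-carbon ethylene bridge links the two oxygens.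

The product side holds one molecule, `Fc1ccc(C/[CH:8]=[CH:4]/[B:6]2OCCO2)cc1`, an alkenyl boronate ester. C4 bears B6 beside its own hydrogen, and C8 bears the former H6 beside the methylene group. The hydrogen H6 passes from B6 to C8, and B6 ends with three bonds, to C4 and to the two ring oxygens. C4-C8, drawn as a triple bond in the alkyne, is drawn as a double bond in the product. That double bond is drawn trans: B6 and the methylene group lie on opposite sides of it, and H6 lies on the same side as B6.

Both levels are run on one set of geometries, from B3LYP-D3(BJ)/def2-SVP; the comparison is of electronic energies in the gas phase; reaction energies are differences between the separate, relaxed molecules of the two sides. From B3LYP-D3(BJ)/def2-SVP to B3LYP-D3(BJ)/def2-TZVP this step's reaction energy goes from -53.4 kcal/mol to -49.0 kcal/mol; that is a shift of +4.4 kcal/mol. In this class, with 155 steps counted, the median shift is +4.6 kcal/mol, with eight of ten between +4.1 kcal/mol and +5.4 kcal/mol; this step is among those counted and lies inside that span. Given a further step of the class, add 4.6 kcal/mol to its reaction energy at B3LYP-D3(BJ)/def2-SVP to estimate the one at B3LYP-D3(BJ)/def2-TZVP; 0.8 kcal/mol is the margin (how far that span reaches from its median); the margin is on the shift between the two levels alone, not on how accurate either level is. On this step: -53.4 kcal/mol plus 4.6 kcal/mol gives -48.8 kcal/mol, against -49.0 kcal/mol at B3LYP-D3(BJ)/def2-TZVP, 0.2 kcal/mol away, inside the margin; if the 4.6 kcal/mol is left out, the gap comes to 4.4 kcal/mol.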